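`C=C/[CH:7]=[N+:1](\C)[CH2-:9].N#CC[CH:4]=[CH2:3]`

A vinyl group sits on C7 of `C=C/[CH:7]=[N+:1](\C)[CH2-:9]`, a methyl group sits on N1, and C9 is a methylene end. In `N#CC[CH:4]=[CH2:3]`, a cyanomethyl group sits on C4, and C3 is a methylene end. The step as drawn is `C=C/[CH:7]=[N+:1](\C)[CH2-:9].N#CC[CH:4]=[CH2:3]>>C=C[C@@H:7]1[N:1](C)[CH2:9][C@@H:4](CC#N)[CH2:3]1`.

The step drawn here, read from left to right, is a 1,3-dipolar cycloaddition of an azomethine ylide to an alkene.

Which molecules stand on the two sides? On the left there are two. The azomethine ylide carries a formal positive charge on N1 and a formal negative charge on C9, and its C7-N1 bond is drawn double. The alkene is a nitrile whose double bond, C3-C4, stands at the end of its chain. On the right there is one molecule: a pyrrolidine, a ring of five atoms with one nitrogen, drawn with no formal charges.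

Which bonds are new, and which are gone? Two bonds form: C7-C3 and C9-C4. The vinyl-bearing C7 thus joins the unsubstituted C3, and C9 joins the cyanomethyl-bearing C4. C7-N1 drops to a single bond, and C3-C4 drops to a single bond. No pair of bonded atoms on the left is parted on the right.

What do the reacting atoms become? C7 and C4 are stereocentres as drawn, and C3 and C9 are methylene groups of the ring.

The class is one in which two molecules become one; everything here is at B3LYP-D3(BJ)/def2-SVP in the gas phase, the geometries and harmonic frequencies too; the two reaction energies told here are taken between the separate, relaxed molecules of the two sides, as the product side's energy less the reactant side's; 298.15 K, every species an ideal gas at 1 atm.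

This step has an electronic reaction energy of -62.1 kcal/mol; in free energy it stands at -43.9 kcal/mol: a correction of +18.2 kcal/mol.

+14.1 kcal/mol is the entropy term by itself: two freely moving molecules have become one, which trades translation and rotation for vibration; the remaining +4.1 kcal/mol of the correction comes from zero-point energy and thermal enthalpy.

For the 22,021 computed steps of whatever class in which two molecules become one, the largest with 28 non-hydrogen atoms, around a median of +18.1 kcal/mol, four in five of the corrections lie from +16.1 kcal/mol to +19.7 kcal/mol; for a step whose class is not counted, that gives: electronic reaction energy plus 18.1 kcal/mol, margin 2.0 kcal/mol. The margin is too narrow for some kinds of joining, though, whose correction is only about 15 kcal/mol.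

In this one class 449 steps are counted: median correction +18.7 kcal/mol, four fifths of them between +17.6 kcal/mol and +19.7 kcal/mol; this step lies inside that range.

To estimate the reaction energy in free energy of a further step of this class, add 18.7 kcal/mol to its electronic reaction energy and allow 1.1 kcal/mol (how far that range reaches from its median); a margin here is on the correction alone, not on the reaction energy's own accuracy.

For this step the coarser estimate is -44.0 kcal/mol, the computed value -43.9 kcal/mol: 0.1 kcal/mol away, inside the coarser rule's margin of 2.0 kcal/mol.

By the class's median, -62.1 kcal/mol plus 18.7 kcal/mol, the estimate for this step is -43.4 kcal/mol: a gap of 0.5 kcal/mol to the computed -43.9 kcal/mol, inside the class's margin of 1.1 kcal/mol; of the two the rule by the count of molecules lands nearer. This step's electronic reaction energy is better taken from ωB97M-V/def2-TZVP, which on the same geometries gives -71.0 kcal/mol.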